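In `[CH2:5]=[CH:7]/[CH:1]=[CH:4]\[C@@H:8](C)C(=O)NC` the carbon C8 carries four things: the hydrogen H8, a methyl group, the carbonyl carbon of an N-methyl amide, and C4, the near end of a diene that runs over C1 and C7 to the terminal methylene C5. The product `[CH3:5]/[CH:7]=[CH:1]\[CH:4]=[C:8](/C)C(=O)NC` has the former H8 on C5, which is now a methyl group.

Which bonds must change? H8-C8 breaks and H8-C5 forms. C8-C4 rises to a double bond and C4-C1 drops to a single bond. C1-C7 rises to a double bond and C7-C5 drops to a single bond. The saddle point treated here is the one with the amide carbonyl s-trans to the forming C8-C4 double bond.

What would one expect for the height of the climb? The forecaster reasoned that hydrogen shifts of this kind in plain pentadienes are costly. It reasoned that the methyl and amide groups on C8 should steady a partly radical-like character at that carbon, and that this should bring the barrier under that of an unsubstituted chain.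

What would one expect for the energy of reaction? The forecaster argued that the new double bond at C8 would be trisubstituted and conjugated with the amide carbonyl, while the terminal alkene would be given up. It expected the product side to lie below the reactant side.

How high is the saddle point? For what comes next, energies are given in electronic energy at ωB97M-V/def2-TZVP//B3LYP-D3(BJ)/def2-SVP in the gas phase, unless something else is named, and a barrier is counted from the reactant at its lowest located minimum. The calculation finds a barrier in electronic energy above the reactant at its lowest located minimum at ωB97M-V/def2-TZVP//B3LYP-D3(BJ)/def2-SVP in the gas phase that comes to 38.6 kcal/mol. On this number, the blind forecast of 32.0 kcal/mol for the barrier in electronic energy above the reactant at its lowest located minimum at ωB97M-V/def2-TZVP//B3LYP-D3(BJ)/def2-SVP in the gas phase lies 6.6 kcal/mol under the calculated value.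

What does the kind of energy do to it? With vibrations included, going from electronic energy to electronic energy with zero-point energy at B3LYP-D3(BJ)/def2-SVP in the gas phase lowers the barrier, counted from the reactant at its lowest located minimum, by 3.0 kcal/mol. For the thermal step, going from electronic energy to enthalpy at B3LYP-D3(BJ)/def2-SVP in the gas phase lowers the barrier, counted from the reactant at its lowest located minimum, by 3.7 kcal/mol. With entropy included, the same saddle point has a barrier in free energy (harmonic, 1 atm) above the reactant at its lowest located minimum at ωB97M-V/def2-TZVP//B3LYP-D3(BJ)/def2-SVP in the gas phase that comes to 37.5 kcal/mol.

What is the treatment of low modes after Grimme? Each vibration's entropy is placed between that of a harmonic oscillator and that of a free rotor, closer to the rotor the softer the vibration, while zero-point energy and enthalpy stay harmonic. Treated in this way, the step shows a barrier in free energy (low modes after Grimme, 1 atm) above the reactant at its lowest located minimum at ωB97M-V/def2-TZVP//B3LYP-D3(BJ)/def2-SVP in the gas phase that comes to 36.7 kcal/mol. At the other standard state it shows a barrier in free energy (low modes after Grimme, 1 M) above the reactant at its lowest located minimum at ωB97M-V/def2-TZVP//B3LYP-D3(BJ)/def2-SVP in the gas phase that comes to 36.7 kcal/mol.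

From where else can the count start? The path itself ends in a minimum on the reactant side, and from there the computed climb is a barrier in electronic energy above the minimum at the reactant end of the path at ωB97M-V/def2-TZVP//B3LYP-D3(BJ)/def2-SVP in the gas phase that comes to 35.7 kcal/mol.

Where does the product end up? The two sides are separated by a -3.1 kcal/mol reaction energy in electronic energy between the separate, relaxed molecules of the two sides at ωB97M-V/def2-TZVP//B3LYP-D3(BJ)/def2-SVP in the gas phase. The blind forecast of -6.0 kcal/mol for the reaction energy in electronic energy between the separate, relaxed molecules of the two sides at ωB97M-V/def2-TZVP//B3LYP-D3(BJ)/def2-SVP in the gas phase lies 2.9 kcal/mol under the calculated value.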